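I start with what is drawn. The first partner is `[H]/[C-:9]=[N+:7](\N)C=C`. C9 carries a formal negative charge and one hydrogen. It is double-bonded to N7, which carries the formal positive charge. N7 also holds an amino group and a vinyl group. The second partner is `C#[CH:4]`, plain acetylene. C4 is one of its two triply bonded carbons, and H4 is the hydrogen on C4.

The product is `C#[C:4][CH2:9][N:7](N)C=C`. I read the changes off the drawings. The former H4 now sits on C9, so C9-H4 forms. C4 is now bonded to C9, so C9-C4 forms. C4 no longer holds H4, so C4-H4 breaks. The formal charges on C9 and N7 are gone, and C9-N7 drops to a single bond. The triple bond of the alkyne is still there in the product. C9 has gone in between C4 and the former H4. The three reacting atoms C9, C4 and H4 make a ring of three atoms at the transition state.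

That leaves me with questions. Where on the path does the transition state lie? How high is it? Does the carbon-carbon bond form along with the move of the hydrogen, or do the changes come one after the other?

I fix the conventions and then walk. For the bonds, charges are IAO charges and bond orders are Wiberg bond orders in the IAO basis. For the energies, barriers are counted from the complex of the two partners; unless something else is named they are given in electronic energy, in the gas phase, at B3LYP-D3(BJ)/def2-SVP.

I begin near the reactant end. What I want to see there is where H4 stands between its two carbons, and what distance separates C9 from C4. The calculation gives this position: 26% into the stretch of the path in which the bonds change, the electronic energy at B3LYP-D3(BJ)/def2-SVP in the gas phase stands at 10.6 kcal/mol above the complex of the two partners; C9-H4 is 1.57 Å long (bond order 0.20), C9-C4 is 2.44 Å long (0.17), C4-H4 is 1.12 Å long (0.74).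

Next I ask for the top of the path. According to the calculation, the transition state lies at 39% of the stretch of the path in which the bonds change. The climb comes out as an 18.0 kcal/mol barrier in electronic energy above the complex of the two partners at B3LYP-D3(BJ)/def2-SVP in the gas phase. On the same geometry the calculation also gives a 24.0 kcal/mol barrier in electronic energy above the complex of the two partners at ωB97M-V/def2-TZVP//B3LYP-D3(BJ)/def2-SVP in the gas phase.

Now the question of sequence. Two bonds form at C9. One goes to the hydrogen, one goes to the alkyne carbon. Which of them has come further at the top? The calculation says that at the transition state, C9-H4 is further along than C9-C4. Over the whole route, along the path C9-C4 lags behind C9-H4. The same question goes to the breaking bond and the new carbon-carbon bond, and here along the path C9-C4 lags behind C4-H4. I also ask whether the changes split into separate phases, and the calculation finds that along the path the bonds change in one stage.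

One more look, now on the product side. Three things interest me there. Is H4 settled on C9? What remains of its tie to C4? How much distance do the two carbons still have to close? The calculation places me there: 76% into the stretch of the path in which the bonds change, the electronic energy at B3LYP-D3(BJ)/def2-SVP in the gas phase stands at -10.9 kcal/mol above the complex of the two partners; C9-H4 is 1.09 Å long (bond order 0.94), C9-C4 is 2.13 Å long (0.67), C4-H4 is 2.44 Å long (0.00).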